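`N#CC[S@:6]([S:9][CH3:8])=[O:5]>>[CH2:8]=[S:9].N#CC[S:6][OH:5]`

`N#C[S@:6]([S:9][CH3:8])=[O:5]>>[CH2:8]=[S:9].N#C[S:6][OH:5]`

As drawn, from left to right, either reaction is a syn elimination of a thiosulfinate over five centres, giving a thiocarbonyl compound and a sulfenic acid.

The single change between the two structures is the group on S6: the cyanomethyl member carries a cyanomethyl group there, and the cyano member carries a cyano group. Everything else in the two reactants is the same. Each is a thiosulfinate in which S6 is double-bonded to O5 and joined to S9, and S9 carries a methyl group, C8, with H8 as one of its hydrogens. In both reactions H8 passes from C8 to O5: H8-C8 breaks, H8-O5 forms, and S9-S6 breaks. C8-S9 rises to a double bond, and S6-O5 drops to a single bond. The changed group stands directly on S6, a reacting atom, and stays there. Each reaction gives two products: the same thiocarbonyl compound, built from C8 and S9, and a sulfenic acid, in which S6 holds the changed group and O5, and O5 now bears the former H8.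

The two barriers have the same kind of zero: the reactant at its lowest located minimum; each structure is the one optimised at B3LYP-D3(BJ)/def2-SVP, whatever the level of its energy; gaps of 1.0 kcal/mol or less are left uncalled; the kind of energy and the medium stay the same throughout: electronic energy, in the gas phase.

At B3LYP-D3(BJ)/def2-SVP the calculation gives 18.9 kcal/mol for the cyanomethyl member and 15.8 kcal/mol for the cyano member: the two lie 3.1 kcal/mol apart, and the cyano member has the lower barrier.

The barriers at ωB97M-V/def2-TZVP are 29.5 kcal/mol for the cyanomethyl member and 28.7 kcal/mol for the cyano member; at 0.8 kcal/mol apart the two are too close to call.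

The barriers move by +10.6 kcal/mol for the cyanomethyl member and by +12.9 kcal/mol for the cyano member between B3LYP-D3(BJ)/def2-SVP and ωB97M-V/def2-TZVP; the gap, the cyano member's barrier less the cyanomethyl member's, goes from -3.1 kcal/mol to -0.8 kcal/mol: a move of 2.3 kcal/mol.

Taking the counted pairs of the class together, 87 pairs of 71 reactions, a barrier's move has a median size of 11.2 kcal/mol, a gap's move one of 0.7 kcal/mol, and eight of ten gaps move by no more than 1.3 kcal/mol; taken over the 39 pairs whose gap is called at B3LYP-D3(BJ)/def2-SVP: the same order at ωB97M-V/def2-TZVP in 30, the other order in 1, too close to call in 8; this pair is one of those counted.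

With a further pair of the class in view, the estimate of the gap at ωB97M-V/def2-TZVP is the gap at B3LYP-D3(BJ)/def2-SVP, to within 1.3 kcal/mol in eight cases of ten; the barriers themselves move at least twice as far: 11.2 kcal/mol in the median against 0.7 kcal/mol; what is counted is what the change of level does to a pair's gap, not the error of either level.

This pair's own move of the gap, 2.3 kcal/mol, lies beyond the 1.3 kcal/mol that covers eight cases of ten; the pair's order, called at B3LYP-D3(BJ)/def2-SVP, comes too close to call at ωB97M-V/def2-TZVP.

How often such an estimate holds was counted on some computed cases of the class; for further cases it may hold less often.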